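Looking at `C[CH:9](C)[C:7]1([S@:1](C)=[O:3])CCCC1>>C[C:9](C)=[C:7]1CCCC1.C[S:1][OH:3]`, the forecaster thought of a single cyclic event. In that event O3 would take H9 from C9, while C7-S1 would break in the same movement. The step drawn here, read from left to right, is a sulfoxide syn elimination.

As drawn, C7 is a carbon of a cyclopentane ring and carries both S1 and C9. C9 bears two methyl groups and H9, and S1 bears a methyl group and O3. Two bonds break, H9-C9 and C7-S1, and one forms, H9-O3. H9 stands in two of these bonds, and the third joins C7 to S1. C9-C7 rises to a double bond in the drawn alkene, with two methyl groups on C9 and two ring carbons on C7, while S1-O3 drops to a single bond. The second product keeps the methyl group on S1 and has the former H9 on O3.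

The forecaster reasoned that a tertiary hydrogen on C9 would be comparatively easy to remove. It reasoned that the four alkyl groups on the new double bond would stabilise it and lower the barrier. The quaternary C7 and its ring were thought to work slightly the other way. The forecaster thought that the departure of sulfur from so substituted a carbon should help the step as well. The forecaster concluded that the barrier should lie somewhat below that of an unactivated alkyl sulfoxide.

For the geometry, the forecaster expected H9 to stand about midway between C9 and O3. The forecaster pictured H9-C9 as clearly elongated at the saddle point. It reasoned that O3 would be a good acceptor of hydrogen, so that H9-O3 would be the shorter of the two distances. The forecaster concluded that the transition state would be central, resembling neither the reactant nor the products.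

The saddle point in the calculation has a single imaginary frequency of 723i cm-1. H9-O3 makes up 55% of the stretching of the three forming and breaking bonds in the imaginary mode, H9-C9 makes up 43% of the stretching of the three forming and breaking bonds in the imaginary mode, and C7-S1 makes up 1% of the stretching of the three forming and breaking bonds in the imaginary mode. Around the four atoms H9, C9, C7 and S1 the optimised structure has an angle H9-C9-C7-S1 of 2° at the transition state.

Each bond can now be taken in turn, beginning with the one that H9 leaves. The reactant has an H9-C9 distance of 1.10 Å at the reactant end of the path, and the saddle point has an H9-C9 distance of 1.28 Å at the transition state. The forecast of 1.35 Å for H9-C9 proved 0.07 Å too long, which counts as a hit. On the oxygen side the product carries an H9-O3 distance of 0.98 Å at the product end of the path, and the saddle point shows an H9-O3 distance of 1.34 Å at the transition state. The forecast of 1.25 Å for H9-O3 proved 0.09 Å too short, which counts as a hit. The guess that H9-O3 would be shorter than H9-C9 at the saddle point, however, did not hold. At the sulfur, the computed structures run from a C7-S1 distance of 1.91 Å at the reactant end of the path to a C7-S1 distance of 2.55 Å at the transition state.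

How far have these bonds come? Charges are IAO charges and bond orders are Wiberg bond orders in the IAO basis, at B3LYP-D3(BJ)/def2-SVP. The saddle point has a bond order of 0.36 for H9-O3 at the transition state, a bond order of 0.51 for H9-C9 and a bond order of 0.33 for C7-S1. Set side by side, the bond order of C7-S1 at the transition state, 0.33, is smaller than that of H9-C9, 0.51. The bond between C9 and C7 carries a bond order of 1.28 for C9-C7 at the transition state. Counted against the full change of each bond, H9-O3 stands at 43% of its change in bond order, H9-C9 stands at 45% of its change in bond order and C7-S1 stands at 59% of its change in bond order. The three forming and breaking bonds have made 49% of their change in bond order on average. On the look of the saddle point as a whole, the blind forecast that the transition state would be central holds: the saddle point is central. The calculation adds a synchronicity of 0.90 at the transition state. For the two bonds to H9, at the transition state, H9-C9 and H9-O3 are about equally far along, and along the path H9-C9 and H9-O3 change together. Across the whole step, along the path the bonds change in one stage.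

The charges on the reacting atoms can be read in pairs. S1 pairs a charge of 0.99 e on S1 at the reactant end of the path with a charge of 0.57 e on S1 at the transition state. O3 pairs a charge of -0.88 e on O3 at the reactant end of the path with a charge of -0.71 e on O3 at the transition state. For C7 the pair is a charge of -0.07 e on C7 at the reactant end of the path and a charge of 0.06 e on C7 at the transition state, and H9 has a charge of 0.14 e on H9 at the reactant end of the path and a charge of 0.22 e on H9 at the transition state.

What remains is the energy of the step. Here the level is ωB97M-V/def2-TZVP//B3LYP-D3(BJ)/def2-SVP in the gas phase, energies are told in electronic energy and a barrier is measured from the reactant at its lowest located minimum, save where something else is named. The step as a whole comes to a 15.7 kcal/mol reaction energy at ωB97M-V/def2-TZVP//B3LYP-D3(BJ)/def2-SVP in the gas phase, in electronic energy, between the separate, relaxed molecules of the two sides. The surroundings can be tried next. At B3LYP-D3(BJ)/def2-SVP, in electronic energy, a conductor-like polarizable continuum model of acetonitrile in place of the gas phase raises the barrier, counted from the reactant at its lowest located minimum, by 1.6 kcal/mol. At B3LYP-D3(BJ)/def2-SVP, in electronic energy, the SMD (solvation model based on density) continuum model of toluene in place of the gas phase moves the barrier, counted from the reactant at its lowest located minimum, by 0.1 kcal/mol: the two values count as about the same. The height of the climb can now be read at five levels. On the geometries optimised at B3LYP-D3(BJ)/def2-SVP, the saddle point's and those of the minima on both sides, the barrier in electronic energy above the reactant at its lowest located minimum in the gas phase comes to 22.8 kcal/mol at B3LYP-D3(BJ)/def2-SVP, 24.6 kcal/mol at B3LYP/6-31G(d), 25.7 kcal/mol at PBE0-D3(BJ)/def2-SVP, 30.4 kcal/mol at ωB97X-D/6-311+G(d,p) and 35.8 kcal/mol at ωB97M-V/def2-TZVP. The blind forecast of 26.0 kcal/mol for the barrier in electronic energy above the reactant at its lowest located minimum at ωB97M-V/def2-TZVP//B3LYP-D3(BJ)/def2-SVP in the gas phase proved 9.8 kcal/mol too low.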